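`CC[C:7](=[CH2:8])[N-:3][N+:5]#[C:1]c1ccccc1`

Student: How does this open chain turn into a ring, and how high is the barrier on the way?

Tutor: The bond that has to be made is C1-C8, and the drawing shows it in `CC[C:7](=[CH2:8])[N-:3][N+:5]#[C:1]c1ccccc1>>CC[C:7]1=[N:3][N:5]=[C:1](c2ccccc2)[CH2:8]1`. As drawn, from left to right, this step is a 1,5-electrocyclisation of an N-vinyl nitrile imine.

Read the left side atom by atom. C1 carries the phenyl ring and is joined to N5 by a triple bond. N5 bears a formal positive charge, and N3, its neighbour, bears a formal negative charge. N3 is attached to C7, which carries the ethyl group and is joined by a double bond to C8, a methylene end. So the chain runs C1, N5, N3, C7, C8, and its two ends are the atoms that meet.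

Now read the right side. No bond is drawn as broken, yet the bonding is redrawn all along the chain. C7-C8 drops to a single bond. N3-C7 rises to a double bond. C1-N5, a triple bond on the left, is a double bond on the right. Both formal charges are gone from the drawing. The product has a five-membered ring, and the phenyl and ethyl groups stand on its two carbons that are joined to nitrogen.

We need two conventions to walk along the path: barriers are counted from the minimum at the reactant end of the path; unless something else is named they are given in electronic energy, in the gas phase, at B3LYP-D3(BJ)/def2-SVP. For the bonds, by bond order is meant the Wiberg bond order in the IAO basis.

Look at C1 and C8, the two ends of the chain: 1% into the stretch of the path in which the bonds change, the electronic energy at B3LYP-D3(BJ)/def2-SVP in the gas phase stands at 12.4 kcal/mol above the minimum at the reactant end of the path; C1-C8 is 2.73 Å long (bond order 0.11).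

Where does the transition state lie on this stretch? The transition state lies at 33% of the stretch of the path in which the bonds change.

And how far has the bond change come there, is this transition state early or late? Judged by how far the bond change has come at the transition state, 27% (under 40% early, over 60% late), the transition state is early; the per cent of the stretch says where it lies on the way, which is another measure.

How high does the energy stand at that transition state? The calculation gives a 17.2 kcal/mol barrier in electronic energy above the minimum at the reactant end of the path at B3LYP-D3(BJ)/def2-SVP in the gas phase. Right beside it stands a 13.5 kcal/mol barrier in electronic energy above the minimum at the reactant end of the path at ωB97M-V/def2-TZVP//B3LYP-D3(BJ)/def2-SVP in the gas phase.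

The path has a single stage.

Back to the new bond. Where along the stretch is C1-C8 half changed? C1-C8 is half changed at 49% of the stretch of the path in which the bonds change.

The atoms C1 and C8 are the ones to watch here: 49% into the stretch of the path in which the bonds change, the electronic energy at B3LYP-D3(BJ)/def2-SVP in the gas phase stands at 14.2 kcal/mol above the minimum at the reactant end of the path; C1-C8 is 2.22 Å long (bond order 0.53).

At 49% of that stretch the path is not yet at its end: the energy there lies 54.0 kcal/mol above the minimum at the product end of the path.

For the step as drawn, the calculation finds a -39.8 kcal/mol reaction energy in electronic energy between the minima at the two ends of the path at B3LYP-D3(BJ)/def2-SVP in the gas phase. This step's reaction energy is better taken from ωB97M-V/def2-TZVP, which on the same geometries gives -51.2 kcal/mol.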